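`C[S@:5](=[O:6])[C:4](C)(C)[CH2:7]CC(=O)C(F)(F)F`

Start with the drawing. On the left, the sulfoxide sulfur S5 carries a methyl group and the oxygen O6, and it sits on C4, a carbon with two methyl groups of its own; next door is C7, a methylene carbon holding H7, and from C7 the chain runs through one further methylene to a ketone carbon bearing a trifluoromethyl group. The step on one line: `C[S@:5](=[O:6])[C:4](C)(C)[CH2:7]CC(=O)C(F)(F)F>>C[S:5][OH:6].C[C:4](C)=[CH:7]CC(=O)C(F)(F)F`. As drawn, from left to right, this step is a sulfoxide syn elimination. On the right stand two molecules. One is `C[S:5][OH:6]`, a sulfenic acid. The other is `C[C:4](C)=[CH:7]CC(=O)C(F)(F)F`, an alkene with its double bond between C4 and C7. The new bond on the product side is H7-O6. Gone are H7-C7 and C4-S5. C7-C4 rises to a double bond. The methyl groups on C4 carry hydrogens too, but as drawn the hydrogen that ends up on O6 is H7, taken from C7. O6 is drawn with a double bond to S5 on the left; on the right it is drawn with a single bond to S5. S5 is drawn with a fixed configuration on the left, and on the right its drawing carries no stereo mark. The geometries, the harmonic frequencies and the energies all come from one level, B3LYP-D3(BJ)/def2-SVP in the gas phase; a reaction energy here is the product side's energy less the reactant side's, taken between the separate, relaxed molecules of the two sides; the class is one in which one molecule becomes two. This step has an electronic reaction energy of 11.9 kcal/mol; with zero-point energy it stands at 8.4 kcal/mol: a correction of -3.5 kcal/mol. Every vibration keeps some energy even at absolute zero, its zero-point energy; two molecules made from one have fewer vibrations together than the one had. Whatever the class, over 8,144 computed steps in which one molecule becomes two, the largest with 24 non-hydrogen atoms, the median correction is -3.8 kcal/mol, four in five from -5.0 kcal/mol to -2.4 kcal/mol; where no class is known, take 3.8 kcal/mol off the electronic reaction energy and keep a margin of 1.4 kcal/mol. For the 93 steps counted in this class alone the correction has a median of -2.9 kcal/mol and spans -3.2 kcal/mol to -2.5 kcal/mol in four cases of five; this step lies under that range. For a further step of the class: take 2.9 kcal/mol off its electronic reaction energy to obtain the one with zero-point energy; margin 0.4 kcal/mol, as far as that range reaches from the median; such a margin covers the correction alone and says nothing of how accurate either reaction energy is. On this step, by the count of molecules alone, 11.9 kcal/mol less 3.8 kcal/mol gives 8.1 kcal/mol, 0.3 kcal/mol from the computed 8.4 kcal/mol: inside the count's margin of 1.4 kcal/mol. With the class's median instead, 11.9 kcal/mol less 2.9 kcal/mol makes 9.0 kcal/mol, 0.6 kcal/mol away from the computed 8.4 kcal/mol, outside the class's margin of 0.4 kcal/mol; here the coarser rule comes nearer.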